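Look at the two structures with me: `C=[N:3][NH:4][C:9](N)=[O:5]` on the left, `[H]/[N:4]=[C:9](\N)[O:5][N:3]=C` on the right. The forecaster thought at once of an intramolecular shift, with N3 and its methylene group expected to wander from N4 across C9 onto O5. What can you read off the drawings yourself? The N3-N4 bond breaks and the O5-N3 bond forms. C9 is drawn with a double bond to O5 on the left and with a double bond to N4 on the right. The reacting atoms N4, C9, O5 and N3 make a ring of four atoms at the transition state.

How did the reasoning go from there? The forecaster argued that a four-centre shift should suffer from poor overlap, and it reasoned that N3 would have to span both ends of the amide-like unit with two partial bonds. Lone pairs on N3 and O5 might help somewhat, the forecaster thought. The forecaster judged that both the bond given up and the bond made should be weak links between heteroatoms, and that the conjugation of the starting material would be given up on the way. The amino group on C9 was expected to steady both ends alike and to do nothing for the barrier. From this the forecaster inferred a barrier of the sort it would assign to uncatalysed shifts across an amide group. The product should lie above the starting material, the forecaster reasoned, so the transition state would be shifted toward the product side. The two partial bonds to N3 were expected to be stretched and almost balanced, with the breaking one guessed as the longer of the pair.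

Now to the calculation, geometry first. Where does N3 sit between its two partners? On the side of the new bond, the optimised saddle point has an O5-N3 distance of 1.98 Å at the transition state, set against an O5-N3 distance of 1.39 Å at the product end of the path. For this distance, the blind forecast of 1.90 Å for O5-N3 at the transition state was 0.08 Å too short, which counts as a hit. And the old bond? It starts from an N3-N4 distance of 1.36 Å at the reactant end of the path and the saddle point shows an N3-N4 distance of 2.11 Å at the transition state. The forecast of 1.97 Å for N3-N4 was 0.14 Å too short, which counts as a hit.

How far have the two bonds come? A word on definitions: bond orders are Wiberg bond orders in the IAO basis and charges are IAO charges, at B3LYP-D3(BJ)/def2-SVP. In these terms, O5-N3 has covered 43% of the way to its product bond order at the transition state, and N3-N4 has covered 64% of the way to its product bond order. Across the pair, the two forming and breaking bonds have made 53% of their change in bond order on average. As to the place of the saddle point on the path, the blind forecast that the transition state would be late does not hold: this is a central transition state.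

That leaves the height of the climb. The convention for energies: barriers are counted from the minimum at the reactant end of the path; unless something else is named they are given in electronic energy, in the gas phase, at M06-2X/def2-TZVP//B3LYP-D3(BJ)/def2-SVP. The end points are separated by a 32.6 kcal/mol reaction energy in electronic energy between the minima at the two ends of the path at M06-2X/def2-TZVP//B3LYP-D3(BJ)/def2-SVP in the gas phase. For the step itself the computed profile has a barrier of 85.4 kcal/mol in electronic energy above the minimum at the reactant end of the path at M06-2X/def2-TZVP//B3LYP-D3(BJ)/def2-SVP in the gas phase. Here the blind forecast of 55.0 kcal/mol for the barrier in electronic energy above the minimum at the reactant end of the path at M06-2X/def2-TZVP//B3LYP-D3(BJ)/def2-SVP in the gas phase was 30.4 kcal/mol too low.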